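`COCc1cccc([C:2]#[N+:7][S-:1])c1.Cl[C:9]#[CH:4]`

A benzene ring sits on C2 of the nitrile sulfide, a chlorine atom sits on C9 of the alkyne, and a hydrogen atom sits on C4, as the reaction shows: `COCc1cccc([C:2]#[N+:7][S-:1])c1.Cl[C:9]#[CH:4]>>COCc1cccc(-[c:2]2[n:7][s:1][c:9](Cl)[cH:4]2)c1`. As drawn, from left to right, this step is a 1,3-dipolar cycloaddition of a nitrile sulfide to an alkyne.

The left side holds two molecules. The first, `COCc1cccc([C:2]#[N+:7][S-:1])c1`, is the nitrile sulfide, a chain of three atoms in which C2 is joined to N7 by a triple bond and N7 is joined to S1 by a single bond. The drawing gives N7 a formal positive charge and S1 a formal negative charge, and neither atom carries a substituent. On the benzene ring, a methoxymethyl group stands meta to C2. The second molecule, `[CH:4]#[C:9]Cl`, is chloroacetylene, a terminal alkyne with C4 as its end carbon and a triple bond between C4 and C9. The right side holds one molecule, `COCc1cccc(-[c:2]2[cH:4][c:9](Cl)[s:1][n:7]2)c1`, an isothiazole: a five-membered ring of carbon, nitrogen and sulfur atoms, with no formal charges. Two bonds form, and none breaks. The new bond C2-C4 joins the aryl-bearing carbon to the hydrogen-bearing carbon of the alkyne. The new bond S1-C9 joins sulfur to the chlorine-bearing carbon. In a drawing of the ring with localised bonds, C2-N7 is a double bond where the nitrile sulfide has a triple bond. In the same drawing, C4-C9 is a double bond where the alkyne has a triple bond.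

Reaction energies are differences between the separate, relaxed molecules of the two sides; the energies are electronic, in the gas phase; both levels are run on one set of geometries, from B3LYP-D3(BJ)/def2-SVP. At B3LYP-D3(BJ)/def2-SVP this step's reaction energy is -84.3 kcal/mol; at ωB97M-V/def2-TZVP it is -90.6 kcal/mol: a shift of -6.3 kcal/mol. Within the class, over 396 counted steps, the median shift is -6.5 kcal/mol, with eight of ten between -8.3 kcal/mol and -4.7 kcal/mol; this step, one of those counted, lies inside that span. For a further step in this class, the class's rule gives that step's reaction energy at ωB97M-V/def2-TZVP as the one at B3LYP-D3(BJ)/def2-SVP less 6.5 kcal/mol; 1.8 kcal/mol is the margin (how far that span reaches from its median); such a margin covers the move from one level to the other and says nothing of the error left at the second. On this step: -84.3 kcal/mol less 6.5 kcal/mol gives -90.8 kcal/mol; the value computed at ωB97M-V/def2-TZVP is -90.6 kcal/mol, 0.2 kcal/mol away, inside the margin.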